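On seeing `C[CH:7](O)[O:2][CH:8]=[CH2:5]` and `C[C-:7](O)/[O+:2]=[CH:8]\[CH3:5]`, the forecaster thought of an intramolecular hydrogen transfer. As drawn, H7 leaves C7, the carbon that bears a methyl group and a hydroxyl group, and ends on C5, the terminal carbon of the vinyl group. The C7-H7 bond breaks and the C5-H7 bond forms. Between the two carbons lie O2 and C8. In the drawn product C7 carries a formal negative charge and O2 a formal positive charge.

The forecaster reasoned that the positive half of the product would be supported by the ether oxygen. It reasoned that the negative half would find no such support, since neither the methyl group nor the hydroxyl group on C7 was thought to spread negative charge. The forecaster concluded that the step should be strongly uphill, and that nothing in the surroundings would screen the separated charges. From this the forecaster inferred that the transition state should resemble the product. The new bond to C5 was expected to be close to complete, and the old bond to C7 was expected to be substantially stretched. Both distances should lie beyond an ordinary carbon-hydrogen bond length, with the forming bond expected to be the shorter of the two. The forecaster argued that the barrier should pay almost the whole cost of making the charge-separated product, so it expected a very high barrier.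

The geometry comes next. At the start of the path the optimised structure has C7-H7 at 1.10 Å at the reactant end of the path. The hydrogen in flight is then found with C5-H7 at 1.27 Å at the transition state. For this forming bond, the forecast of 1.30 Å for C5-H7 is 0.03 Å longer than the calculated value and counts as a hit. The same bond reaches its final value with C5-H7 at 1.12 Å at the product end of the path. The bond that is given up stands differently, with C7-H7 at 1.74 Å at the transition state. The forecast of 1.48 Å for C7-H7 is 0.26 Å shorter than the calculated value.

Distances alone do not tell how much bonding remains, and a second measure is needed. Its convention is this: charges are IAO charges and bond orders are Wiberg bond orders in the IAO basis, at B3LYP-D3(BJ)/def2-SVP. The saddle point shows a C5-H7 bond order of 0.64 at the transition state and a C7-H7 bond order of 0.29. Expressed as progress, C5-H7 has made 68% of its change in bond order, and C7-H7 has made 71% of its change in bond order. As for the course of the change, along the path C7-H7 and C5-H7 change together. The skeleton between the two carbons responds as well, with a C8-C5 bond order of 1.32 at the transition state and a C7-O2 bond order of 0.99. The charge on the carbon that gives up the hydrogen can be followed in two points: the calculation finds a charge of 0.29 e on C7 at the reactant end of the path and a charge of 0.19 e on C7 at the transition state. On average the two forming and breaking bonds stand at 70% of their change in bond order. Concerning the place of the saddle point along the path, the blind forecast that the transition state would be late holds: this is a late transition state.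

The energies remain. One convention applies to them: unless something else is named, an energy here is an electronic energy at ωB97M-V/def2-TZVP on geometries from B3LYP-D3(BJ)/def2-SVP in the gas phase, and a barrier is counted from the minimum at the reactant end of the path. Between the two ends, the computed result is a 61.1 kcal/mol reaction energy in electronic energy between the minima at the two ends of the path at ωB97M-V/def2-TZVP//B3LYP-D3(BJ)/def2-SVP in the gas phase. The climb to the saddle point comes out as a barrier of 65.5 kcal/mol in electronic energy above the minimum at the reactant end of the path at ωB97M-V/def2-TZVP//B3LYP-D3(BJ)/def2-SVP in the gas phase. On that height, the blind forecast of 62.0 kcal/mol for the barrier in electronic energy above the minimum at the reactant end of the path at ωB97M-V/def2-TZVP//B3LYP-D3(BJ)/def2-SVP in the gas phase lies 3.5 kcal/mol under the calculated value.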